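Let us put the step on the board: `CC(C)(C)O[C@:11](Oc1ccccc1)([N@H+:4]1CCc2cc(O)c(O)cc2[C@H]1/C=C/c1ccccc1)[O-:2].[nH:1]1cccc[c:3]1=[O:10]>>c1c(cccc1)O[C@@:11]([OH:2])(OC(C)(C)C)[N:4]1[C@@H](c2c(cc(c(O)c2)O)CC1)/C=C/c1ccccc1.c1c[n:1][c:3](cc1)[OH:10]`.

The first thing the forecaster thought was that the pyridone should bridge the adduct, with N1 and O10 each reaching one charged end. It expected a cyclic arrangement with nearly linear contacts, at small cost at the transition state. The forecaster argued that the charges on O2 and N4 should be very poorly stabilised in the gas phase. It judged that the oxyanion should be a very strong base and that the ammonium proton should be quite acidic. The forecaster reasoned that neutralising these charges should release a great deal of energy. The cost of turning the pyridone into its hydroxy tautomer should be modest beside that. The forecaster assumed that the reactants should have short, strong contacts from H1 to O2 and from H4 to O10. Those contacts should call for small movement of the heavy atoms. The forecaster concluded that the barrier should be low.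

For the transition state, the forecaster pictured O2 pulling H1 off N1. The pyridone ring should then carry growing anionic character, and that should make O10 basic enough to remove H4. H1 should be largely transferred at the saddle point. H4 should sit closer to N4, and H4-O10 should be a short contact and an unfinished bond.

The change drawn is a proton relay by way of 2-pyridone that turns a zwitterionic tetrahedral adduct into the neutral one.

Let us read the drawing. C11 carries O2, N4, a tert-butoxy group and a phenoxy group. N4 bears H4 and a formal positive charge, and O2 bears a formal negative charge. In the pyridone, N1 bears H1 and C3 bears O10. Two bonds to hydrogen break, N4-H4 and N1-H1, and two form, O2-H1 and H4-O10.

Both energies and geometries stem from OrbMol v2, a neural network potential. Counting starts at the starting minimum, with gas-phase electronic energy; in that minimum the molecules form a single complex.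

How high is the saddle point? The computation gives a barrier of 7.0 kcal/mol. The blind guess of 3.0 kcal/mol for the barrier lies 4.0 kcal/mol under the calculated value. Setting the two sides against each other, we write down a reaction energy of 0.6 kcal/mol, between the minima at either end, with the products together as one complex. At this level and between these minima, the large release of energy that the forecaster expected does not appear. A single conformer and arrangement of the partners was followed, and a lower one is not ruled out.

Now we turn to the geometry, with the two bonds that break. The reactants show N4-H4 of length 1.05 Å in the path's first minimum and an N1-H1 distance of 1.04 Å at the start of the path. N4-H4 in the transition state, 1.17 Å, is shorter than N1-H1, 1.49 Å. GFN2-xTB provided the bond orders, of Wiberg's kind. For these same two bonds, the saddle point carries a bond order of 0.58 for N4-H4 in the transition state and a bond order of 0.23 for N1-H1. Two neighbouring bonds belong on the board as well, and there we find a bond order of 1.09 for C11-O2 and a bond order of 1.33 for O10-C3.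

Next comes the oxyanion side, where the transition state has a bond order of 0.63 for O2-H1. In the product, we read an O2-H1 distance of 1.00 Å at the path's product end. Back at the saddle point, the geometry gives an O2-H1 length of 1.07 Å in the transition structure. The forecast of 1.15 Å for O2-H1 is 0.08 Å longer than the calculated value.

That leaves the pyridone side, with a bond order of 0.30 for H4-O10. The product has an H4-O10 separation of 0.99 Å at the path's end. The optimised saddle point has H4-O10 measuring 1.36 Å in the transition state. The forecast of 1.38 Å for H4-O10 is 0.02 Å longer than the calculated value. The potential was trained to match ωB97M-V/def2-TZVPD. One shift fitted to DFT on like steps lowered the energy of the saddle point by three tenths of a kcal/mol. Zero-point energy is left out of the electronic energies, and a hydrogen moves in this step.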